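The 4-acetylphenyl member: `CC(=O)c1ccc(/[C:4](=[CH:7]/[CH:9]=[N:1]/C)[CH3:2])cc1>>CC(=O)c1ccc([C:4](/[CH:7]=[CH:9]\[NH:1]C)=[CH2:2])cc1`

The nitro member: `C/[N:1]=[CH:9]/[CH:7]=[C:4](/[N+](=O)[O-])[CH3:2]>>C[NH:1]/[CH:9]=[CH:7]\[C:4]([N+](=O)[O-])=[CH2:2]`

Read from left to right, both reactions drawn here are of one class: each is a [1,5] sigmatropic shift of hydrogen from a methyl group, cis to the imine carbon and facing the lone pair of nitrogen, to the nitrogen of a 1-azadiene, giving a dienamine.

The single change between the two structures is the group on C4: the 4-acetylphenyl member carries there a benzene ring joined through one ring carbon, with an acetyl group on the ring carbon opposite, and the nitro member carries a nitro group joined through its nitrogen. Everything else in the two reactants is common. Each reactant is an open chain: N1 bears a methyl group and is double-bonded to C9, C9 is bonded to C7, C7 is double-bonded to C4, and C4 bears the methyl carbon C2, which holds H2. In both members the H2-C2 bond breaks and the H2-N1 bond forms, in the same step. The drawn double bonds shift along the chain: C2-C4 rises to a double bond, C4-C7 drops to a single bond, C7-C9 rises to a double bond and C9-N1 drops to a single bond. The changed group sits on C4, an atom that neither gains nor loses a neighbour. C4 stands next to C2, the carbon that gives up H2, and three bonds from N1, the atom that receives it. The bond from C4 to the group is drawn single on both sides. Each product has a terminal methylene carbon C2 double-bonded to C4, which bears the changed group, and C7 double-bonded to C9; N1 carries the former H2, its methyl group and a single bond to C9.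

No lower barrier is named where the two lie within 1.0 kcal/mol; one set of geometries, from B3LYP-D3(BJ)/def2-SVP, serves both levels; the numbers compared are electronic energies in the gas phase; either member's barrier starts from the reactant at its lowest located minimum. At B3LYP-D3(BJ)/def2-SVP, the 4-acetylphenyl member has a barrier of 24.6 kcal/mol and the nitro member one of 26.5 kcal/mol: the two lie 1.9 kcal/mol apart, and the 4-acetylphenyl member has the lower barrier. The barriers at ωB97M-V/def2-TZVP are 27.9 kcal/mol for the 4-acetylphenyl member and 31.0 kcal/mol for the nitro member; the gap is 3.1 kcal/mol, and the lower barrier is the 4-acetylphenyl member's. The barriers move by +3.3 kcal/mol for the 4-acetylphenyl member and by +4.5 kcal/mol for the nitro member between B3LYP-D3(BJ)/def2-SVP and ωB97M-V/def2-TZVP; taken as the nitro member's barrier less the 4-acetylphenyl member's, the gap is +1.9 kcal/mol at B3LYP-D3(BJ)/def2-SVP and +3.1 kcal/mol at ωB97M-V/def2-TZVP, a move of 1.2 kcal/mol. Across 97 counted pairs of 87 reactions in this class, the sizes of the moves have these medians: 3.9 kcal/mol for a barrier, 0.3 kcal/mol for a gap; for eight of ten gaps the move is 0.8 kcal/mol or less; the order that is called at B3LYP-D3(BJ)/def2-SVP, in 61 pairs, stands at ωB97M-V/def2-TZVP in 56, is turned round in none and is too close to call in 5; the count takes in this pair too. If a further pair of this class is in question, the gap at ωB97M-V/def2-TZVP is estimated as the gap at B3LYP-D3(BJ)/def2-SVP, plus or minus 0.8 kcal/mol in eight cases of ten; against a gap's 0.3 kcal/mol, a barrier's own median move is 3.9 kcal/mol: twice as much or more; how true either level is lies outside these numbers. With 1.2 kcal/mol, the move of this pair's gap lies beyond the allowance of 0.8 kcal/mol; the 4-acetylphenyl member has the lower barrier at B3LYP-D3(BJ)/def2-SVP and at ωB97M-V/def2-TZVP alike: the order holds.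

How often such an estimate holds was counted on some computed cases of the class; for further cases it may hold less often.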